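Notes on one step, forecast first. What the forecaster could see: the structures, the bonds that change, the level, the medium and the question asked. What it could not see: any number of the calculation.

The step as drawn: `C[C@@:4]1([CH:2]=O)[CH:7]=[CH:3][CH:6]=[C:9]1C1CCCC1>>C[C:4]1=[C:9](C2CCCC2)[CH:6]=[CH:3][C@H:7]1[CH:2]=O`.

As drawn, from left to right, this step is a [1,5]-sigmatropic shift of an acyl group around a cyclopentadiene ring.

Reading the left side first. The drawn molecule holds a five-membered ring with two double bonds, and a cyclopentyl group hangs off that ring. C4 is the quaternary ring carbon, and it bears a methyl group and the formyl carbon C2. C9 bears the cyclopentyl group. C7 is the ring neighbour of C4 on the other side, and it carries one hydrogen. On the right side C2 sits on C7, and C4 keeps its methyl group as a doubly bonded ring carbon. C2-C4 breaks and C2-C7 forms. C4-C9 rises to a double bond and C3-C6 rises to a double bond, while C7-C3 drops to a single bond and C6-C9 drops to a single bond.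

The forecaster pictured C2 bridging C4 and C7 at the transition state. The forecaster reasoned that the formyl group should be a good migrator. It reasoned that the carbonyl carbon would accept electron density from the diene terminus into a low-lying antibonding orbital, and that its lone-pair and pi system should keep bonding to the carbon it leaves. The forecaster expected a well stabilised three-centre arrangement from this. It reasoned that turning the quaternary C4 into a doubly bonded ring carbon would make the product more stable than the reactant, and that the more substituted product diene should add to this. The forecaster concluded that the step should release energy and that the transition state should therefore be early. The forecaster expected the breaking C2-C4 bond to be stretched less than the forming C2-C7 bond. It guessed a figure for each of those two distances and a figure for the barrier.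

Now the calculation. How long is the breaking bond at the saddle point? The calculation starts from C2-C4 at 1.55 Å at the reactant end of the path and reaches C2-C4 at 1.84 Å at the transition state. The forecast of 2.12 Å for C2-C4 was 0.28 Å too long.

And the forming bond? The optimised structures have C2-C7 at 1.53 Å at the product end of the path and C2-C7 at 1.83 Å at the transition state. The forecast of 2.28 Å for C2-C7 was 0.45 Å too long. Set side by side, C2-C7 at the transition state, 1.83 Å, and C2-C4, 1.84 Å, are about the same.

Lengths alone leave open how far the bonding has come, and for that I need bond orders. Here by bond order is meant the Wiberg bond order in the IAO basis, by charge the IAO charge, at B3LYP-D3(BJ)/def2-SVP. The migrating carbon has C2-C7 with a bond order of 0.48 at the transition state and C2-C4 with a bond order of 0.46. C2-C7 has made 49% of its change in bond order, and C2-C4 has made 51% of its change in bond order. The two forming and breaking bonds have made 50% of their change in bond order on average. The structure comes with a synchronicity of 0.98 at the transition state. The blind forecast that the transition state would be early does not hold: the transition state is central.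

Around the ring the saddle point has C4-C9 with a bond order of 1.25 at the transition state and C3-C6 with a bond order of 1.44. Its other two changing ring bonds come in as C7-C3 with a bond order of 1.30 and C6-C9 with a bond order of 1.40. Along the path the bonds change in one stage. In the same way, along the path C2-C4 and C2-C7 change together.

The energies remain. Barriers are counted from the minimum at the reactant end of the path; unless something else is named they are given in electronic energy, in the gas phase, at ωB97M-V/def2-TZVP//B3LYP-D3(BJ)/def2-SVP. For the step as a whole the calculation has a reaction energy in electronic energy between the minima at the two ends of the path at ωB97M-V/def2-TZVP//B3LYP-D3(BJ)/def2-SVP in the gas phase that comes to -0.6 kcal/mol. For the climb to the saddle point it has a barrier in electronic energy above the minimum at the reactant end of the path at ωB97M-V/def2-TZVP//B3LYP-D3(BJ)/def2-SVP in the gas phase that comes to 15.3 kcal/mol. The blind forecast of 19.0 kcal/mol for the barrier in electronic energy above the minimum at the reactant end of the path at ωB97M-V/def2-TZVP//B3LYP-D3(BJ)/def2-SVP in the gas phase was 3.7 kcal/mol too high.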